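What sits on the reacting atoms in `C[C-:4](C)[N+:8]#[C:1]c1ccc(Cl)cc1.C[N:3]=[CH2:5]>>C[C:4]1(C)[N:8]=[C:1](c2ccc(Cl)cc2)[CH2:5][N:3]1C`? C4 carries two methyl groups and a formal negative charge, and it is bonded to N8, which carries a formal positive charge. N8 is triply bonded to C1, and C1 bears a chlorophenyl ring. On the other side, C5 is a bare methylene end, doubly bonded to N3, and N3 bears one methyl group.

As drawn, from left to right, this step is a 1,3-dipolar cycloaddition of a nitrile ylide to an imine. Partner A is `C[C-:4](C)[N+:8]#[C:1]c1ccc(Cl)cc1`, which bears C1, C4 and N8, and partner B is `[CH2:5]=[N:3]C`, which bears N3 and C5.

Two bonds form, C1-C5 and C4-N3. C5-N3 drops to a single bond, and C1-N8 drops from a triple to a double bond. The product is a five-membered ring with both nitrogens in it. The drawing settles all of that, and it stops there. How far apart do the reacting atoms stand at the saddle point? How far has each bond come? Which partner gives electrons? How high is the barrier? Each of these has to be asked on its own.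

Start with the distances. The optimised structure has 2.29 Å for C1-C5 and 2.47 Å for C4-N3 at the transition state. Where do these two bonds end up? The path closes with a C1-C5 distance of 1.51 Å at the product end of the path and a C4-N3 distance of 1.48 Å.

Distances alone leave the extent of bonding open, and that needs a definition: bond orders are Wiberg bond orders in the IAO basis and charges are IAO charges, at B3LYP-D3(BJ)/def2-SVP. The bond order of C1-C5 at the transition state, 0.30, is larger than that of C4-N3, 0.17. In terms of progress, C1-C5 stands at 28% of its change in bond order at the transition state, and C4-N3 stands at 17% of its change in bond order. The two forming bonds have made 22% of their change in bond order on average, with a synchronicity of 0.77 at the transition state. What of the bonds already present? The transition state holds C5-N3 with a bond order of 1.69 at the transition state and C4-N8 with a bond order of 1.49.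

Where between reactant and product does this point lie? The saddle point is early. Does the change come in stages? Along the path the bonds change in one stage.

Which partner gives electrons? Among the frontier orbitals, the gap from the HOMO of partner A to the LUMO of partner B at B3LYP-D3(BJ)/def2-SVP, 4.9 eV, is smaller than the gap from the HOMO of partner B to the LUMO of partner A at B3LYP-D3(BJ)/def2-SVP, 5.3 eV. The charges on the two molecules settle the direction: partner A has given up 0.17 e of charge at the transition state, and partner B has taken up 0.17 e of charge at the transition state.

Only the energies remain, and they need their terms stated: what follows is electronic energy at ωB97X-D/def2-TZVP on geometries from B3LYP-D3(BJ)/def2-SVP in the gas phase, with each barrier counted from the separated molecules, wherever nothing else is named. How high is the climb? The calculation gives a 2.7 kcal/mol barrier in electronic energy above the separated molecules at ωB97X-D/def2-TZVP//B3LYP-D3(BJ)/def2-SVP in the gas phase. Where does the step end? The computed path finishes with a -68.4 kcal/mol reaction energy in electronic energy between the separate, relaxed molecules of the two sides at ωB97X-D/def2-TZVP//B3LYP-D3(BJ)/def2-SVP in the gas phase.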